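`O=[C:6]=[CH:2]Br.Fc1ccc([CH:5]=[O:8])cc1>>O=[C:6]1[C@@H:2](Br)[C@@H:5](c2ccc(F)cc2)[O:8]1`

`O=[C:6]=[CH:2]Cl.Fc1ccc([CH:5]=[O:8])cc1>>O=[C:6]1[C@@H:2](Cl)[C@@H:5](c2ccc(F)cc2)[O:8]1`

As drawn, from left to right, either reaction is a [2+2] cycloaddition of a ketene with a carbonyl compound to a beta-lactone.

One atom is swapped between the two drawings: the bromo member carries bromine on C2 of the ketene, and the chloro member carries chlorine on that same carbon. The rest of the two drawings is identical. In each ketene, C2 bears the halogen and one hydrogen and is double-bonded to C6, and C6 is double-bonded to its own oxygen. The partner in both members is para-fluorobenzaldehyde, a benzene ring with fluorine on one carbon and, opposite it, an aldehyde group made up of C5 and O8. Two bonds form: C2-C5 joins the two ketene-side and aldehyde-side carbons, and C6-O8 joins the ketene's central carbon to the aldehyde oxygen. C2-C6 drops to a single bond, and C5-O8 drops to a single bond. The swapped halogen therefore sits directly on C2, an atom that takes on a new bond. Each product holds a four-membered beta-lactone ring. Its ring atoms run C2, C5, O8 and C6, with C6 keeping its carbonyl oxygen, C5 carrying the fluorophenyl ring, and C2 carrying bromine in the bromo member and chlorine in the chloro member.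

All barriers here are electronic energies in the gas phase; one set of geometries, from B3LYP-D3(BJ)/def2-SVP, serves both levels; two barriers that lie 1.0 kcal/mol or less apart count as too close to call; a barrier means, for both members, the height above the separated molecules.

At B3LYP/def2-SVP the barrier is 19.9 kcal/mol for the bromo member and 18.1 kcal/mol for the chloro member; between the two lies a gap of 1.8 kcal/mol, the chloro member being the lower.

For the bromo member the barrier at B3LYP-D3(BJ)/def2-SVP is 13.9 kcal/mol, for the chloro member it is 12.3 kcal/mol; the gap is 1.6 kcal/mol, and the lower barrier is the chloro member's.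

The bromo member's barrier moves by -6.0 kcal/mol from B3LYP/def2-SVP to B3LYP-D3(BJ)/def2-SVP, the chloro member's by -5.8 kcal/mol; the gap, the chloro member's barrier less the bromo member's, goes from -1.8 kcal/mol to -1.6 kcal/mol: a move of 0.2 kcal/mol.

Across 461 counted pairs of 357 reactions in this class, the median size of a barrier's move is 5.6 kcal/mol, that of a gap's move 0.7 kcal/mol; 1.4 kcal/mol or less holds for eight of ten gaps; the order that is called at B3LYP/def2-SVP, in 356 pairs, stands at B3LYP-D3(BJ)/def2-SVP in 318, is turned round in 1 and is too close to call in 37; the count holds this pair too.

For a further pair of this class, what the gap is at B3LYP/def2-SVP serves as the estimate at B3LYP-D3(BJ)/def2-SVP, and 1.4 kcal/mol is what eight of ten keep within; a barrier by itself moves by 5.6 kcal/mol in the median, at least twice as far as a gap (0.7 kcal/mol); how true either level is lies outside these numbers.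

Here the gap moves by 0.2 kcal/mol and so lies within the 1.4 kcal/mol that eight of ten keep; and the order stands: the lower barrier is the chloro member's at B3LYP/def2-SVP and at B3LYP-D3(BJ)/def2-SVP.

How often such an estimate holds was counted on some computed cases of the class; for further cases it may hold less often.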